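`C[C:6]1=[C:3](F)[CH2:9][C:5](=O)[O:2][CH2:1]1>>C[C:6]([C:3](F)=[CH2:9])=[CH2:1].O=[C:5]=[O:2]` and `C[C:6]1=[C:3](c2c(F)c(F)c(F)c(F)c2F)[CH2:9][C:5](=O)[O:2][CH2:1]1>>C[C:6]([C:3](c1c(F)c(F)c(F)c(F)c1F)=[CH2:9])=[CH2:1].O=[C:5]=[O:2]`

The pair shown is made of two reactions of a single class: from left to right as drawn, a retro-hetero-Diels-Alder loss of carbon dioxide from a 3,6-dihydro-2-pyranone to a diene each time.

Same in both the fluoro member and the pentafluorophenyl member: the labelled skeleton, and carbon dioxide as one of the two products. Left-hand side of each: one molecule, with a ring of six atoms, five carbons and one oxygen. Walking that ring by label: the methylene C1 is joined to O2, O2 to the carbonyl carbon C5, C5 to the methylene C9, C9 to C3, C3 by a double bond to C6, and C6 back to C1. Right-hand side of each: two molecules, an open-chain diene and carbon dioxide. Two bonds break, C9-C5 and C1-O2, and the ring is gone. C9-C3 rises to a double bond. C6-C1 rises to a double bond. O2-C5 rises to a double bond, and C5 ends up with two doubly bonded oxygens. C3-C6 drops to a single bond, the central link of the diene chain C1, C6, C3, C9.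

The one changed group stands on C3: a fluorine atom in the fluoro member, a pentafluorophenyl ring bonded through one of its carbons in the pentafluorophenyl member. C3 is itself an atom whose bonds change. On the left-hand side the group is on the ring carbon of the C3-C6 double bond, next to C9. On the right-hand side it is on an inner carbon of the diene, in the C9-C3 double bond, next to C6.

A difference of 1.0 kcal/mol or less is too close to call; above that, the lower reaction energy is the more negative or less positive one; only the medium changes; the reaction energies stay electronic and at B3LYP-D3(BJ)/def2-SVP; right-hand side less left-hand side, taken between the separate, relaxed molecules of the two sides: that is either member's reaction energy; the same structures, those optimised in the gas phase, are used in both media.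

The fluoro member's reaction energy in the gas phase amounts to 1.7 kcal/mol, the pentafluorophenyl member's to 5.1 kcal/mol, so that the fluoro member lies 3.4 kcal/mol lower.

For the reaction energy in a conductor-like polarizable continuum model of acetonitrile the calculation returns 5.0 kcal/mol for the fluoro member and 8.8 kcal/mol for the pentafluorophenyl member; the difference comes to 3.8 kcal/mol, and the lower value belongs to the fluoro member.

The pentafluorophenyl member's reaction energy less the fluoro member's equals the energy of an exchange on paper, in which the pentafluorophenyl member's reaction runs forwards and the fluoro member's backwards.

Putting the conductor-like model of acetonitrile in place of the gas phase shifts the fluoro member's reaction energy by +3.3 kcal/mol and the pentafluorophenyl member's by +3.7 kcal/mol: the difference goes from +3.4 kcal/mol to +3.8 kcal/mol, a change of 0.4 kcal/mol.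

In this class, where 300 pairs of 247 reactions are counted, a reaction energy shifts by 3.2 kcal/mol in the median, a difference by 0.5 kcal/mol (sizes only); eight in ten differences change by 1.0 kcal/mol at most; of 215 pairs with a lower member in the gas phase, that member is still the lower in the conductor-like model of acetonitrile in 198, the other one in 1, and the call is too close in 16; that count includes this pair.

If the pair is a new one of this class, no correction is applied: the difference in the gas phase is taken over in the conductor-like model of acetonitrile, and eight times out of ten that misses by 1.0 kcal/mol or less; of the 215 ranked pairs the ranking survives in 198; single reaction energies are shifted at least twice as much, 3.2 kcal/mol against 0.5 kcal/mol in the median; agreement between the two settings is counted; the accuracy of the continuum model is a separate matter.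

For this pair the rule is off by 0.4 kcal/mol, a miss within the 1.0 kcal/mol that covers eight pairs in ten; the fluoro member stays the lower member, in the gas phase and in the conductor-like model of acetonitrile.

How often such an estimate holds was counted on some computed cases of the class; for further cases it may hold less often.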